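The bonds to be made and broken in `CC(=O)C1CC[C:1](=[O+:5][O-:4])[CH2:2]C1>>CC(=O)[C@@H]1CC[C:1]([O:5][OH:4])=[CH:2]C1` are H2-O4, which forms, and H2-C2, which breaks. The step drawn here, read from left to right, is a 1,4-shift of a hydrogen from the syn alkyl group of a carbonyl oxide to its end oxygen. The reactant `CC(=O)C1CC[C:1](=[O+:5][O-:4])[CH2:2]C1` is a six-membered carbocycle with substituents on opposite ring positions. One ring carbon carries an acetyl group and a hydrogen. The ring carbon across from it is C1, which bears no hydrogen and is joined by a double bond to O5. O5 carries a formal positive charge and is singly bonded to the terminal oxygen O4, which carries a formal negative charge. C2 is a ring methylene carbon next to C1, and H2 is one of its two hydrogens. C2 and O4 are linked through C1 and O5. The product `CC(=O)[C@H]1C[CH:2]=[C:1]([O:5][OH:4])CC1` has a hydroperoxy group on C1, with O4 now bearing the former H2 and neither oxygen bearing a formal charge. C2-C1 rises to a double bond, C1-O5 drops to a single bond, and C2 now bears one hydrogen. Barriers from the reactant at its lowest located minimum, in electronic energy, in the gas phase, on geometries optimised at B3LYP-D3(BJ)/def2-SVP. Between B3LYP-D3(BJ)/def2-SVP and ωB97M-V/def2-TZVP this step's barrier moves by -0.8 kcal/mol: from 15.7 kcal/mol to 14.9 kcal/mol. Its class, 63 steps computed alike, has a median of 0.0 kcal/mol for that change, with eight of ten from -0.9 kcal/mol to +0.8 kcal/mol: this step lies inside that span. The class's median move is small, 0.0 kcal/mol, so it is the allowance that counts; the ωB97M-V/def2-TZVP barrier of a next step computed alike is estimated from its B3LYP-D3(BJ)/def2-SVP barrier by adding the class's median, and 0.9 kcal/mol is the allowance: for eight of ten or more of the counted steps the allowance was enough. Taken as it is, this step's barrier at B3LYP-D3(BJ)/def2-SVP misses the one at ωB97M-V/def2-TZVP by 0.8 kcal/mol; the sum with the median is 15.7 kcal/mol, 0.8 kcal/mol the distance left: within the allowance. This step is not among the 63 steps counted.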